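Student: If I see only the drawn structures of this step, how high a barrier and what kind of saddle point come out, and how does that compare with the calculation?

Let me take you through what a forecaster said who saw only the drawings. The reactants are `[NH2+]=[C-:9][N:4]=[C:6]=O` and `C=[CH2:7]`, and the product is the single molecule `C=[CH:7][C:6](=O)/[N:4]=[CH:9]/N`. Reading the drawings side by side, C9-H7 forms, C6-C7 forms and C7-H7 breaks. The reacting atoms C9, N4, C6, C7 and H7 make a ring of five atoms at the transition state.

The forecaster thought at once of the product, which it expected to be much more stable than the two reactants. It reasoned that the product has a new carbon-carbon bond and a new bond from carbon to hydrogen, and that the carbon C9 with its lone pair would become an ordinary, stable carbon. From that driving force the forecaster argued that the transition state should look unlike the product.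

Against an easy reaction, the forecaster reasoned that the bond from the alkene carbon to its hydrogen should be strong and hard to give up. It thought that the amino group next to C9 would stabilise that carbon and would make it a reluctant partner for insertion. The forecaster also expected the ring of five atoms to force a bent transfer of the hydrogen, and it expected a cost for bending the nitrogen-carbon-oxygen unit out of line. The forecaster concluded that these costs should outweigh the driving force in setting the height of the barrier.

On the geometry, the forecaster pictured C9 pulling H7 off as something like a proton. It expected C7-H7 to be clearly stretched at the saddle point. It expected C6-C7 to be long there, because it thought that this bond would only have begun to form. Weighing the unformed heavy-atom bond and the driving force, the forecaster judged that the transition state would be early.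

The energies are electronic energies at B3LYP-D3/TZVP in the gas phase, each side as the set optimised it, each molecule on its own: the energies and the saddle point come from the RGD1 data set, which assigned the saddle point to this reaction with a trained classifier and reports no path followed from it at a DFT level. Ours are the bond orders (Wiberg, IAO basis) and the IAO charges, at B3LYP-D3(BJ)/def2-SVP on the set's geometries.

Now the geometry of the saddle point, one bond at a time. For the breaking bond the optimised structure has C7-H7 at 1.22 Å at the transition state. On this bond, the forecast of 1.35 Å for C7-H7 was 0.13 Å too long, which counts as a hit. The hydrogen's new partner stands at a distance given as C9-H7 at 1.61 Å. The new carbon-carbon contact comes out as C6-C7 at 1.93 Å. The forecast of 2.30 Å for C6-C7 was 0.37 Å too long.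

The bond orders put the same picture in another measure. The calculation finds a C7-H7 bond order of 0.62, and beside it a C9-H7 bond order of 0.30 and a C6-C7 bond order of 0.45. As shares of each bond's change: C7-H7 has made 35% of its change in bond order, and C9-H7 has made 33% of its change in bond order. For the two bonds to the hydrogen, C7-H7 and C9-H7 are about equally far along at the transition state. For the carbon-carbon bond, C6-C7 has made 46% of its change in bond order at the transition state. Over all three, the three forming and breaking bonds have made 38% of their change in bond order on average. As to the look of the saddle point, the blind forecast that the transition state would be early holds: the transition state is early.

That leaves the energies. The two sides differ by a reaction energy of -44.2 kcal/mol. For the back reaction there is a reverse barrier of 65.9 kcal/mol above the product. In the forward direction the computed result is a barrier above the separate reactants that comes to 21.7 kcal/mol. Concerning that height, the blind forecast of 30.0 kcal/mol for the barrier was 8.3 kcal/mol too high.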